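Let us start with the ring of five atoms in which the bonds change, and draw it for one member of the series: `c1ccc([N+:7](=[CH2:6])[O-:3])cc1.c1cc([C:4]#[CH:9])ccn1>>c1ccc([N:7]2[CH2:6][C:4](c3ccncc3)=[CH:9][O:3]2)cc1`. Going round the board, the ring is C6, N7, O3, C9 and C4. The molecule on the left is `[CH2:6]=[N+:7]([O-:3])c1ccccc1`: C6 carries two hydrogens and a double bond to N7, N7 carries the phenyl ring and a formal plus charge, and O3 is bonded to N7 with a formal minus charge. The molecule on the right, `[CH:9]#[C:4]c1ccncc1`, brings the triple bond C4-C9, with a hydrogen on C9 and the 4-pyridyl group on C4.

Now we read across the arrow to `[CH:9]1=[C:4](c2ccncc2)[CH2:6][N:7](c2ccccc2)[O:3]1`. C6-C4 forms and O3-C9 forms. C6-N7 drops to a single bond, and C4-C9 goes from a triple bond to a double bond. The drawn product is a five-membered ring with a nitrogen and an oxygen next to each other, and the formal charges are gone. C6 keeps its two hydrogens, C9 keeps its one, and N7 keeps the phenyl ring.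

All six members run this reaction, and the molecule on the left is the same in each. What varies is the group on C4. That group stands directly on one of the five atoms of the ring, on the carbon that takes up the new bond to C6. C9, the carbon that takes up O3, carries hydrogen in all six.

Let us sort the groups as drawn. Five are six-membered rings joined to C4 through a ring carbon, and one is a five-membered ring. In `[CH:9]#[C:4]c1ccc(Br)cc1` a bromine stands on the ring carbon opposite the bond to C4, and in the 4-pyridyl member a ring nitrogen takes that same place. The fluorine members form a second set: `[CH:9]#[C:4]c1ccccc1F` has one fluorine on a ring carbon next to the bond to C4, `[CH:9]#[C:4]c1cc(F)cc(F)c1` has two fluorines with a single hydrogen-bearing ring carbon between them, and `[CH:9]#[C:4]c1c(F)c(F)c(F)c(F)c1F` has fluorine on all five free ring carbons. The sixth, `[CH:9]#[C:4]C1OCCO1`, stands apart: C4 is joined to a ring carbon that carries two oxygens, and a two-carbon bridge closes the ring between those oxygens.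

That leaves us with open questions. How high is the climb to the transition state in each member? Where does the 1,3-dioxolan-2-yl group stand among the five others? And what else changes from member to member along with the climb?

We fix our conventions before any energy goes on the board: the level is ωB97M-V/def2-TZVP//B3LYP-D3(BJ)/def2-SVP in the gas phase, the energies are given in electronic energy and a barrier is counted from the complex of the two partners, unless something else is named. Let us take the members in pairs, beginning with the 4-pyridyl and 3,5-difluorophenyl groups. The barrier in electronic energy above the complex of the two partners at ωB97M-V/def2-TZVP//B3LYP-D3(BJ)/def2-SVP in the gas phase for the 4-pyridyl member, 16.1 kcal/mol, and that for the 3,5-difluorophenyl member, 17.0 kcal/mol, are about the same. Next we set the 2-fluorophenyl group beside the pentafluorophenyl group: the barrier in electronic energy above the complex of the two partners at ωB97M-V/def2-TZVP//B3LYP-D3(BJ)/def2-SVP in the gas phase for the 2-fluorophenyl member, 17.0 kcal/mol, and that for the pentafluorophenyl member, 17.4 kcal/mol, are about the same. The remaining pair brings in the group with two oxygens, and here the barrier in electronic energy above the complex of the two partners at ωB97M-V/def2-TZVP//B3LYP-D3(BJ)/def2-SVP in the gas phase for the 1,3-dioxolan-2-yl member, 15.2 kcal/mol, is lower than that for the 4-bromophenyl member, 17.6 kcal/mol. Across all six, the calculation gives a range of 2.4 kcal/mol between the lowest and the highest value of the barrier in electronic energy above the complex of the two partners at ωB97M-V/def2-TZVP//B3LYP-D3(BJ)/def2-SVP in the gas phase in the series.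

Now we turn to the bonds, with one more convention: the bond orders are of Wiberg's kind, in the IAO basis, at B3LYP-D3(BJ)/def2-SVP. Where on the path does the saddle point stand? The transition state is early in all six members.

How far have the two new bonds come in our drawn example? C6-C4 has made 28% of its change in bond order at the transition state of the 4-pyridyl member, and O3-C9 has made 32% of its change in bond order. At the transition state of the 4-pyridyl member, O3-C9 and C6-C4 are about equally far along. We look next at the member with one fluorine beside the bond to C4, where C6-C4 has made 30% of its change in bond order at the transition state of the 2-fluorophenyl member, and O3-C9 has made 30% of its change in bond order. Then we take the 1,3-dioxolan-2-yl member, whose group carries the two oxygens. C6-C4 has made 32% of its change in bond order at the transition state of the 1,3-dioxolan-2-yl member, and O3-C9 has made 26% of its change in bond order. The two forming bonds have made 29% of their change in bond order on average.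

How evenly do the two new bonds change across the whole set? On the board we write a synchronicity of 0.93 at the transition state of the 4-pyridyl member, a synchronicity of 0.94 at the transition state of the 3,5-difluorophenyl member and a synchronicity of 0.99 at the transition state of the 2-fluorophenyl member. Beside these go a synchronicity of 0.95 at the transition state of the pentafluorophenyl member, a synchronicity of 0.89 at the transition state of the 1,3-dioxolan-2-yl member and a synchronicity of 0.96 at the transition state of the 4-bromophenyl member.

Now the reaction energies. For the rings with a nitrogen or a bromine opposite the bond to C4, we have a reaction energy of -47.4 kcal/mol in electronic energy between the minima at the two ends of the path at ωB97M-V/def2-TZVP//B3LYP-D3(BJ)/def2-SVP in the gas phase for the 4-pyridyl member and a reaction energy of -46.0 kcal/mol in electronic energy between the minima at the two ends of the path at ωB97M-V/def2-TZVP//B3LYP-D3(BJ)/def2-SVP in the gas phase for the 4-bromophenyl member. With fluorine at two or at five ring positions, we write down a reaction energy of -46.7 kcal/mol in electronic energy between the minima at the two ends of the path at ωB97M-V/def2-TZVP//B3LYP-D3(BJ)/def2-SVP in the gas phase for the 3,5-difluorophenyl member and a reaction energy of -46.7 kcal/mol in electronic energy between the minima at the two ends of the path at ωB97M-V/def2-TZVP//B3LYP-D3(BJ)/def2-SVP in the gas phase for the pentafluorophenyl member. With one fluorine next to the bond to C4, there is a reaction energy of -45.8 kcal/mol in electronic energy between the minima at the two ends of the path at ωB97M-V/def2-TZVP//B3LYP-D3(BJ)/def2-SVP in the gas phase for the 2-fluorophenyl member. The group with two oxygens comes out with a reaction energy of -48.6 kcal/mol in electronic energy between the minima at the two ends of the path at ωB97M-V/def2-TZVP//B3LYP-D3(BJ)/def2-SVP in the gas phase for the 1,3-dioxolan-2-yl member. Does the reaction energy go along with the barrier here? Among the six members, in every pair that differs in both, the lower barrier in electronic energy above the complex of the two partners at ωB97M-V/def2-TZVP//B3LYP-D3(BJ)/def2-SVP in the gas phase goes with the lower reaction energy between the minima at the two ends of the path; in one further pair the barrier differs though the reaction energy does not.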